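`Brc1ccc([C:5]2=[CH:7][CH:2]=[CH:4][CH2:6][S:8]2)cc1`

The bond that has to be broken is S8-C6, read off the reaction as drawn, `Brc1ccc([C:5]2=[CH:7][CH:2]=[CH:4][CH2:6][S:8]2)cc1>>Brc1ccc([C:5](/[CH:7]=[CH:2]\[CH:4]=[CH2:6])=[S:8])cc1`. As drawn, from left to right, this step is a six-electron ring opening of a 2H-thiopyran, in which the bond from sulfur to the saturated ring carbon breaks, to an open-chain thiocarbonyl compound with a cis middle double bond. The reactant holds a six-membered ring of five carbons and one sulfur. C5 carries the bromophenyl group and is joined to S8 by a single bond, and C6 is the methylene carbon bonded to S8. The ring holds two carbon-carbon double bonds, C7-C5 and C4-C2. S8 has two neighbours in the reactant, C5 and C6; in the product its one neighbour is C5, so the ring is gone. No bond between new partners has to be made. What remains is a shift of the drawn bonds along the chain: S8-C5 rises to a double bond, C7-C5 drops to a single bond, C2-C7 rises to a double bond, C4-C2 drops to a single bond, and C6-C4 rises to a double bond. The open chain of the product therefore runs through C5, C7, C2, C4 and C6, with C6 as a methylene end. C5 keeps the bromophenyl group and now bears S8 as a thiocarbonyl sulfur. The bromine and the aromatic ring carry no labels and have no part in the drawn change.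

The drawings leave open how the energy and the bonds run along the path. To follow them, by bond order is meant the Wiberg bond order in the IAO basis, by charge the IAO charge. Barriers are counted from the minimum at the reactant end of the path; unless something else is named they are given in electronic energy, in the gas phase, at B3LYP-D3(BJ)/def2-SVP. Along the path the bonds change in one stage.

At what point of the path has S8-C6 made half of its change? S8-C6 has made half of its change by 51% of the stretch of the path in which the bonds change. The pair to look at is S8 and C6: once 51% of the stretch of the path in which the bonds change lies behind, the electronic energy at B3LYP-D3(BJ)/def2-SVP in the gas phase has come to 24.5 kcal/mol above the minimum at the reactant end of the path; S8-C6 measures 2.44 Å (bond order 0.53).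

Where does the transition state lie? 67% of the stretch of the path in which the bonds change lies before the transition state. How far has the bond change come there? Judged by how far the bond change has come at the transition state, 73% (under 40% early, over 60% late), the transition state is late; the per cent of the stretch says where it lies on the way, which is another measure. How high is the barrier? The climb comes out as a barrier of 25.7 kcal/mol at B3LYP-D3(BJ)/def2-SVP in the gas phase, in electronic energy, above the minimum at the reactant end of the path. Beside it stands a barrier of 33.1 kcal/mol at ωB97M-V/def2-TZVP//B3LYP-D3(BJ)/def2-SVP in the gas phase, in electronic energy, above the minimum at the reactant end of the path.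

S8-C6 is again the bond to look at: once 99% of the stretch of the path in which the bonds change lies behind, the electronic energy at B3LYP-D3(BJ)/def2-SVP in the gas phase has come to 23.9 kcal/mol above the minimum at the reactant end of the path; S8-C6 measures 2.89 Å (bond order 0.12). At 99% of that stretch the path is not yet at its end: the energy there lies 4.4 kcal/mol above the minimum at the product end of the path. The step has a reaction energy of 19.5 kcal/mol at B3LYP-D3(BJ)/def2-SVP in the gas phase, in electronic energy, between the minima at the two ends of the path.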